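`COC(=O)[C:9]1=[C:1](C2OCCO2)[O:2][C:3](=[O:6])[C:4]1=[O:7]`

Two bonds have to break, O2-C3 and C3-C4, and as drawn none forms: `COC(=O)[C:9]1=[C:1](C2OCCO2)[O:2][C:3](=[O:6])[C:4]1=[O:7]>>COC(=O)[C:9]([C:1](C1OCCO1)=[O:2])=[C:4]=[O:7].[C-:3]#[O+:6]`. I read the ring now. It has five atoms: C9, C1, O2, C3 and C4. C3 carries O6 and C4 carries O7, each as a carbonyl group. C1 carries the ring with two oxygens, and C9 carries the ester group. C3 sits between O2 and C4, so cutting both of its ring bonds sets it free with O6 still attached. That fragment is the carbon monoxide on the right. The remaining atoms open into a chain. O2-C1 rises to a double bond. C9-C1 drops to a single bond. C4-C9 rises to a double bond, and in the departing carbon monoxide C3-O6 rises to a triple bond. The step drawn here, read from left to right, is a loss of carbon monoxide from a furan-2,3-dione to an alpha-oxoketene.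

Now I want the price. How high is the saddle point of this step? Does the step cost energy between the separate molecules? Which of O2-C3 and C3-C4 has stretched further at the saddle point? I leave that one open and stay with the energies. How far do they differ from level to level?

I commit to one level to begin with. The saddle point and the minima on both sides were optimised at B3LYP-D3(BJ)/def2-SVP. What follows is electronic energy at B3LYP-D3(BJ)/def2-SVP in the gas phase wherever nothing else is named, with each barrier counted from the reactant at its lowest located minimum. The calculation finds a 27.4 kcal/mol barrier in electronic energy above the reactant at its lowest located minimum at B3LYP-D3(BJ)/def2-SVP in the gas phase. For the two sides I note a reaction energy in electronic energy between the separate, relaxed molecules of the two sides at B3LYP-D3(BJ)/def2-SVP in the gas phase that comes to 18.4 kcal/mol.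

Those are my reference values. I keep the structures and change the level alone, and every other level is a single point on them. I begin with the two levels that share a functional and differ in basis set. The first of this pair brings a 28.9 kcal/mol barrier in electronic energy above the reactant at its lowest located minimum at M06-2X/6-31G(d)//B3LYP-D3(BJ)/def2-SVP in the gas phase. Beside it stands a reaction energy in electronic energy between the separate, relaxed molecules of the two sides at M06-2X/6-31G(d)//B3LYP-D3(BJ)/def2-SVP in the gas phase that comes to 16.3 kcal/mol. Set against B3LYP-D3(BJ)/def2-SVP, M06-2X/6-31G(d)//B3LYP-D3(BJ)/def2-SVP raises the barrier, counted from the reactant at its lowest located minimum, by 1.5 kcal/mol, both in electronic energy in the gas phase.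

On to the second of the pair, with its a 27.5 kcal/mol barrier in electronic energy above the reactant at its lowest located minimum at M06-2X/def2-TZVP//B3LYP-D3(BJ)/def2-SVP in the gas phase. Its two sides come with a reaction energy in electronic energy between the separate, relaxed molecules of the two sides at M06-2X/def2-TZVP//B3LYP-D3(BJ)/def2-SVP in the gas phase that comes to 10.8 kcal/mol. Set against B3LYP-D3(BJ)/def2-SVP, M06-2X/def2-TZVP//B3LYP-D3(BJ)/def2-SVP moves the barrier, counted from the reactant at its lowest located minimum, by 0.1 kcal/mol, which counts as about the same, both in electronic energy in the gas phase.

Two levels remain, each with a functional of its own. I take the triple-zeta one now, and it has a 27.1 kcal/mol barrier in electronic energy above the reactant at its lowest located minimum at ωB97M-V/def2-TZVP//B3LYP-D3(BJ)/def2-SVP in the gas phase. Its two sides come with a reaction energy in electronic energy between the separate, relaxed molecules of the two sides at ωB97M-V/def2-TZVP//B3LYP-D3(BJ)/def2-SVP in the gas phase that comes to 10.9 kcal/mol. Set against B3LYP-D3(BJ)/def2-SVP, ωB97M-V/def2-TZVP//B3LYP-D3(BJ)/def2-SVP moves the barrier, counted from the reactant at its lowest located minimum, by 0.3 kcal/mol, which counts as about the same, both in electronic energy in the gas phase.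

The final level carries a 32.7 kcal/mol barrier in electronic energy above the reactant at its lowest located minimum at ωB97X-D/def2-SVP//B3LYP-D3(BJ)/def2-SVP in the gas phase. I write beside it a reaction energy in electronic energy between the separate, relaxed molecules of the two sides at ωB97X-D/def2-SVP//B3LYP-D3(BJ)/def2-SVP in the gas phase that comes to 19.5 kcal/mol. Set against B3LYP-D3(BJ)/def2-SVP, ωB97X-D/def2-SVP//B3LYP-D3(BJ)/def2-SVP raises the barrier, counted from the reactant at its lowest located minimum, by 5.3 kcal/mol, both in electronic energy in the gas phase.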